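Which atoms react in this step, and how high is its barrier?

Take the reaction as drawn: `COC(OC)/[CH:2]=[CH:9]/[CH2:5][S@+:7](C)[CH2-:6]>>COC(OC)[C@H:2]([CH2:6][S:7]C)[CH:9]=[CH2:5]`. The step drawn here, read from left to right, is a [2,3]-sigmatropic rearrangement of an allylic sulfonium or ammonium ylide.

Begin with the sulfur. S7 carries a formal positive charge and three carbon substituents: a methyl group, the methylene C5, and C6, a methylene carbon with a formal negative charge. S7 is drawn as a stereocentre. C5 is bonded to C9, and C9 is joined by a double bond to C2, with the double bond drawn trans. Besides its hydrogen, C2 bears a carbon that holds two methoxy groups and one hydrogen. That carbon and its methoxy groups lie next to the reacting atoms, and none of their bonds changes.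

Now the bonds that change. C2-C6 forms, joining the negatively charged methylene to the alkene carbon that bears the dimethoxy-substituted carbon. C5-S7 breaks, which detaches the allylic methylene from sulfur. C9-C5 rises to a double bond, and C2-C9 drops to a single bond. At the saddle point the reacting atoms C2, C9, C5, S7 and C6 form a ring of five atoms.

The product carries no formal charges. S7 is a neutral sulfur between its methyl group and C6, and C2 is a new stereocentre bearing a hydrogen, the dimethoxy-substituted carbon, C6 and a vinyl group made of C9 and the terminal methylene C5.

Geometries from B3LYP-D3(BJ)/def2-SVP; on them electronic energies in the gas phase, barriers from the reactant at its lowest located minimum. From B3LYP-D3(BJ)/def2-SVP to ωB97M-V/def2-TZVP this step's barrier goes from 1.7 kcal/mol to 3.5 kcal/mol: by +1.8 kcal/mol. For that change the class's median is +6.3 kcal/mol over 31 steps computed alike; eight of ten lie between +4.0 kcal/mol and +8.8 kcal/mol; this step lies under the lower end of that span. A next step of this class computed alike: its barrier at B3LYP-D3(BJ)/def2-SVP plus the class's median, give or take 2.5 kcal/mol, is what to expect at ωB97M-V/def2-TZVP: it held in eight of ten or more of these steps. For this step the sum is 8.0 kcal/mol and the barrier at ωB97M-V/def2-TZVP 3.5 kcal/mol: 4.5 kcal/mol apart, outside the allowance; with nothing added the two barriers lie 1.8 kcal/mol apart; this step is itself among the 31 steps counted.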